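Question: for the step `COC(=O)[N:6]=[N+:4]=[N-:2].C[Si](C)(C)O[CH:9]=[CH2:1]>>COC(=O)[N:6]1[N:4]=[N:2][C@@H:9](O[Si](C)(C)C)[CH2:1]1`, how high is the barrier at each of three levels of theory, and how far apart do those numbers lie?

Two bonds have to be made, N6-C1 and N2-C9. As drawn, from left to right, this step is a 1,3-dipolar cycloaddition of an azide to an alkene. In the same step N6-N4 drops to a single bond, and C1-C9 drops to a single bond. N6 is the nitrogen that carries the ester group, and N2 is the nitrogen at the open end of the azide chain. C1 is the methylene end of the alkene, and C9 carries the oxygen of the trimethylsilyl group. The drawn product has a five-membered ring of N6, N4, N2, C9 and C1. At the saddle point the reacting atoms form a ring of five atoms.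

That saddle point and the minima on both sides were optimised at B3LYP-D3(BJ)/def2-SVP in the gas phase; each other level here is a single point on those geometries. What happens to the barrier on going from the geometry's own level to B3LYP/def2-SVP, and what on going to B3LYP-D3(BJ)/def2-TZVP? How high is the barrier at each of the three? And what is the reaction energy at each?

Here the level is B3LYP-D3(BJ)/def2-SVP in the gas phase, energies are told in electronic energy and a barrier is measured from the separated molecules, save where something else is named. Start with the level that shares the basis set of the geometry's own level. Set against B3LYP-D3(BJ)/def2-SVP, B3LYP/def2-SVP//B3LYP-D3(BJ)/def2-SVP raises the barrier, counted from the separated molecules, by 8.5 kcal/mol; both barriers are in electronic energy in the gas phase. Next comes the level with the other basis set. Set against B3LYP-D3(BJ)/def2-SVP, B3LYP-D3(BJ)/def2-TZVP//B3LYP-D3(BJ)/def2-SVP raises the barrier, counted from the separated molecules, by 4.4 kcal/mol; both barriers are in electronic energy in the gas phase.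

Now the barriers themselves, in the same order. The geometry's own level gives a 14.9 kcal/mol barrier at B3LYP-D3(BJ)/def2-SVP in the gas phase, in electronic energy, above the separated molecules. The first single point yields a 23.4 kcal/mol barrier at B3LYP/def2-SVP//B3LYP-D3(BJ)/def2-SVP in the gas phase, in electronic energy, above the separated molecules. The second single point yields a 19.3 kcal/mol barrier at B3LYP-D3(BJ)/def2-TZVP//B3LYP-D3(BJ)/def2-SVP in the gas phase, in electronic energy, above the separated molecules.

The two ends of the step remain, each taken as separate molecules. For the geometry's own level the calculation has a -29.8 kcal/mol reaction energy at B3LYP-D3(BJ)/def2-SVP in the gas phase, in electronic energy, between the separate, relaxed molecules of the two sides. The first single point comes to a -24.3 kcal/mol reaction energy at B3LYP/def2-SVP//B3LYP-D3(BJ)/def2-SVP in the gas phase, in electronic energy, between the separate, relaxed molecules of the two sides. The second single point comes to a -23.2 kcal/mol reaction energy at B3LYP-D3(BJ)/def2-TZVP//B3LYP-D3(BJ)/def2-SVP in the gas phase, in electronic energy, between the separate, relaxed molecules of the two sides.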